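I start with what the forecaster could see. It had the structures, the bonds that change, the level, the medium and the questions. It had no number from the calculation. I read the same drawing first: `C[Si](C)(C)[N:1]=[N+:7]=[N-:5].C/[CH:4]=[CH:2]\CC#N>>C[Si](C)(C)[N:1]1[N:7]=[N:5][C@H:2](CC#N)[C@@H:4]1C`.

The step drawn here, read from left to right, is a 1,3-dipolar cycloaddition of an azide to an alkene.

Partner A is `C[Si](C)(C)[N:1]=[N+:7]=[N-:5]`, which bears N1, N5 and N7, and partner B is `C/[CH:4]=[CH:2]\CC#N`, which bears C2 and C4. N1 carries the trimethylsilyl group. N5 is the bare end of the azide, and N7 stands between the two. C4 carries a methyl group. C2 carries the cyanomethyl group, and the cyano group sits one carbon away from the double bond. Two bonds form: N1-C4 and N5-C2. The product is a five-membered ring of N1, N7, N5, C2 and C4.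

Now the forecast, step by step. The forecaster reasoned that the alkene would behave almost like a plain internal alkene. It expected only a weak inductive pull from the cyano group. The forecaster expected the two substituents on the double bond to add resistance. It reasoned that the barrier would be governed by the energy needed to bend the azide and distort the alkene. It guessed one firm figure for that barrier above the complex.

Then the two new bonds. The forecaster mistakenly reasoned that the silyl group would make N1 the less nucleophilic end, though in an azide the substituted nitrogen is the more nucleophilic one. It expected N1-C4 to lag and to stay the longer bond. It expected N5-C2 to be the more advanced bond, on the carbon with the mildly electron-poor substituent. The forecaster pictured an azide only partly bent and a ring not yet closed. It concluded that the transition state would sit in the central region of the path.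

I commit to that list and go to the saddle point. The calculation finds a single imaginary frequency of 441i cm-1. At the transition state the reacting atoms form a ring of five atoms. I take one forming bond at a time. The optimised structure has N1-C4 at 2.11 Å at the transition state.

The forecast of 2.30 Å for N1-C4 proved 0.19 Å too long.

The other forming bond shows N5-C2 at 2.09 Å.

The forecast of 2.05 Å for N5-C2 proved 0.04 Å too short, which counts as a hit.

What does the imaginary mode do? N1-C4 makes up 44% of the stretching of the two forming bonds in the imaginary mode, and N5-C2 makes up 56% of the stretching of the two forming bonds in the imaginary mode.

How far have the bonds come? By bond order is meant the Wiberg bond order in the IAO basis, by charge the IAO charge, at B3LYP-D3(BJ)/def2-SVP. For the new bonds I write down an N1-C4 bond order of 0.37 at the transition state and an N5-C2 bond order of 0.40. N1-C4 has covered 39% of the way to its product bond order, and N5-C2 has covered 41% of the way to its product bond order. On average the two forming bonds stand at 40% of their change in bond order.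

The blind forecast that the transition state would be central does not hold: this is an early transition state.

The old bonds come next. In the azide chain I find an N1-N7 bond order of 1.47 at the transition state and an N7-N5 bond order of 2.04. Between the alkene carbons stands a C4-C2 bond order of 1.48. Now the whole path. Along the path the bonds change in one stage. Along the path N5-C2 and N1-C4 change together. The saddle point has a synchronicity of 0.98 at the transition state.

How much charge crosses between the partners? Partner A has taken up 0.03 e of charge at the transition state, and partner B has given up 0.03 e of charge at the transition state. I check the two azide ends atom by atom. At one end I compare -0.52 e on N1 at the reactant end of the path with -0.43 e on N1 at the transition state. At the other I compare -0.26 e on N5 at the reactant end of the path with -0.21 e on N5 at the transition state. Then the frontier orbitals: the gap from the HOMO of partner B to the LUMO of partner A at B3LYP-D3(BJ)/def2-SVP, 7.4 eV, is larger than the gap from the HOMO of partner A to the LUMO of partner B at B3LYP-D3(BJ)/def2-SVP, 6.9 eV.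

Now the cost of the climb. Unless something else is named, barriers are counted from the complex of the two partners and given in electronic energy, in the gas phase, at ωB97M-V/def2-TZVP//B3LYP-D3(BJ)/def2-SVP. I begin with the price of reshaping each partner. The electronic distortion energy of partner A at B3LYP-D3(BJ)/def2-SVP in the gas phase, 26.0 kcal/mol, is larger than that of partner B, 10.9 kcal/mol. Against that stands an electronic interaction energy of -22.0 kcal/mol between the two distorted partners at the transition state at B3LYP-D3(BJ)/def2-SVP in the gas phase. The 26.0 kcal/mol of electronic energy to distort partner A, the 10.9 kcal/mol of electronic energy to distort partner B and the electronic interaction energy of -22.0 kcal/mol between them add up to the barrier of 14.9 kcal/mol in electronic energy above the separated molecules at B3LYP-D3(BJ)/def2-SVP in the gas phase.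

Next I look at the far end of the path. The step closes with a reaction energy that comes to -18.3 kcal/mol in electronic energy between the minima at the two ends of the path at ωB97M-V/def2-TZVP//B3LYP-D3(BJ)/def2-SVP in the gas phase.

One question remains, the height above the complex. I take it one method at a time. The calculation has a barrier of 27.9 kcal/mol in electronic energy above the complex of the two partners at M06-2X/6-311+G(d,p)//B3LYP-D3(BJ)/def2-SVP in the gas phase. Beside it I set a barrier of 30.2 kcal/mol in electronic energy above the complex of the two partners at ωB97X-D/def2-TZVP//B3LYP-D3(BJ)/def2-SVP in the gas phase. My final figure is a barrier of 28.3 kcal/mol in electronic energy above the complex of the two partners at ωB97M-V/def2-TZVP//B3LYP-D3(BJ)/def2-SVP in the gas phase.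

The blind forecast of 25.0 kcal/mol for the barrier in electronic energy above the complex of the two partners at ωB97M-V/def2-TZVP//B3LYP-D3(BJ)/def2-SVP in the gas phase proved 3.3 kcal/mol too low.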